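What a forecaster could see was the drawing, the bonds that change, the level and the medium. Every number of the calculation stayed out of its sight. The step as drawn is `Brc1ccc([C:1]([C:4]2=[C:9]([CH3:2])CCC2)=[O:6])cc1>>Brc1ccc(/[C:1](=[C:4]2\CCC[C:9]2=[CH2:2])[OH:6])cc1`.

As drawn, from left to right, this step is a [1,5] sigmatropic shift of hydrogen from a methyl group, cis to the carbonyl group, to the oxygen of an enone or enal, giving a dienol.

Reading the structures from the left, C1 carries the bromophenyl ring, the carbonyl oxygen O6 and C4 of a carbocycle. That ring has five atoms: C4, C9 and three methylene carbons. C4 is joined by a double bond to C9, and C9 carries the methyl carbon C2, which holds H2. The bromine sits on the aryl ring, opposite the carbonyl carbon, and the drawing leaves it untouched. The chain runs C2, C9, C4, C1, O6, and H2 passes from one end of it to the other: the H2-C2 bond breaks and the H2-O6 bond forms. The drawing shifts the other bonds along the chain. C2-C9 rises to a double bond, C9-C4 drops to a single bond, C4-C1 rises to a double bond and C1-O6 drops to a single bond. The product is a dienol, with a hydroxyl group on C1 and an exocyclic methylene at C9.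

The forecaster reasoned that this step should run uphill. It argued that the ketone would give up a carbon-oxygen double bond conjugated to the aryl ring, and that a more substituted ring alkene would give way to an exocyclic methylene. The forecaster expected that uphill character to raise the barrier and to push the transition state toward the product end. It concluded that the transition state would be late. The forecaster pictured H2 roughly between C2 and O6 and leaning toward O6, with H2-C2 stretched well out and H2-O6 already fairly short. The forecaster guessed one figure for the barrier and one length for each of these two bonds.

Now the calculation. Energies are given in electronic energy at ωB97M-V/def2-TZVP//B3LYP-D3(BJ)/def2-SVP in the gas phase and a barrier is counted from the minimum at the reactant end of the path, unless something else is named. The path runs in one stage, and the transition state carries a single imaginary frequency of 1789i cm-1. For the step as a whole, the computed profile gives an 11.7 kcal/mol reaction energy at ωB97M-V/def2-TZVP//B3LYP-D3(BJ)/def2-SVP in the gas phase, in electronic energy, between the minima at the two ends of the path.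

Next comes the barrier, with the surroundings of the molecule taken up ahead of the comparison of methods. At B3LYP-D3(BJ)/def2-SVP, in electronic energy, the SMD (solvation model based on density) continuum model of acetonitrile in place of the gas phase raises the barrier, counted from the reactant at its lowest located minimum, by 1.1 kcal/mol. At B3LYP-D3(BJ)/def2-SVP, in electronic energy, the SMD (solvation model based on density) continuum model of toluene in place of the gas phase moves the barrier, counted from the reactant at its lowest located minimum, by 0.6 kcal/mol: the two values count as about the same.

Then the comparison of methods. Keeping the structures of the saddle point and of the minima on both sides as B3LYP-D3(BJ)/def2-SVP gave them, the barrier in electronic energy above the minimum at the reactant end of the path in the gas phase is 27.1 kcal/mol at B3LYP-D3(BJ)/def2-SVP, 31.4 kcal/mol at B3LYP/6-31G(d), 29.8 kcal/mol at M06-2X/def2-TZVP, 26.3 kcal/mol at PBE0-D3(BJ)/def2-TZVP and 30.6 kcal/mol at ωB97M-V/def2-TZVP. The blind forecast of 39.0 kcal/mol for the barrier in electronic energy above the minimum at the reactant end of the path at ωB97M-V/def2-TZVP//B3LYP-D3(BJ)/def2-SVP in the gas phase came out 8.4 kcal/mol too high.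

Back to the structure, and to the atom in transit. The bond being given up begins with H2-C2 measuring 1.10 Å at the reactant end of the path and stands at H2-C2 measuring 1.39 Å at the transition state. The forecast of 1.42 Å for H2-C2 came out 0.03 Å too long, which counts as a hit.

On the oxygen side, the optimised structure has H2-O6 measuring 1.25 Å. The forecast of 1.28 Å for H2-O6 came out 0.03 Å too long, which counts as a hit. In the dienol the same bond comes to H2-O6 measuring 0.97 Å at the product end of the path.

For the electrons, charges are IAO charges and bond orders are Wiberg bond orders in the IAO basis, at B3LYP-D3(BJ)/def2-SVP. The two bonds to the travelling atom show H2-C2 with a bond order of 0.43 at the transition state and H2-O6 with a bond order of 0.42. Along the carbon end of the chain there is C2-C9 with a bond order of 1.36 and C9-C4 with a bond order of 1.36. Toward the oxygen end the chain has C4-C1 with a bond order of 1.34 and C1-O6 with a bond order of 1.37.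

The charges on the atoms at the heart of the transfer come in pairs. The travelling atom appears as H2 with a charge of 0.15 e at the reactant end of the path and H2 with a charge of 0.27 e at the transition state. The carbon it leaves appears as C2 with a charge of -0.40 e at the reactant end of the path and C2 with a charge of -0.46 e at the transition state. The oxygen it reaches appears as O6 with a charge of -0.43 e at the reactant end of the path and O6 with a charge of -0.44 e at the transition state.

How far along the path does the transition state stand? H2-C2 has made 55% of its change in bond order, and H2-O6 has made 51% of its change in bond order. On average the two forming and breaking bonds stand at 53% of their change in bond order, with a synchronicity of 0.96 at the transition state. At the transition state, H2-C2 and H2-O6 are about equally far along. Of the stretching of the two forming and breaking bonds in the imaginary mode, H2-O6 makes up 55%. The blind forecast that the transition state would be late does not hold: the transition state is central.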